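Take the two lactones as drawn, `O=[C:5]1[O:9][CH2:3][C@H:8]1c1ccccn1` and `CC(=O)N(C)[C@H:8]1[CH2:3][O:9][C:5]1=O`. Each is a four-membered ring of C5, O9, C3 and C8, with the carbonyl on C5 and a methylene at C3. What differs is the group on C8: in one member a 2-pyridyl ring, joined through the carbon next to its nitrogen, and in the other an acetyl(methyl)amino group, joined through its nitrogen. C8 is itself a reacting atom, and the change sits directly on it. Each ring gives two molecules as drawn. C8-C3 and O9-C5 break, while C8-C5 and C3-O9 each rise to a double bond. That leaves formaldehyde and a ketene that still carries the group on C8.

From the structures alone, the forecaster reasoned that C8 would pick up negative charge as the ring opened. It thought that the group on C8 would matter through its power to accept that density and to conjugate with the new double bond. The forecaster argued that the 2-pyridyl ring would pull density away from C8 and would conjugate well with the ketene. The forecaster expected the nitrogen of the acetyl(methyl)amino group to repel the charge on C8 and to give a less comfortable ketene. The forecaster concluded that the 2-pyridyl member would have the lower barrier and would lie below the other by a clear margin.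

Energies are given in electronic energy at ωB97M-V/def2-TZVP//B3LYP-D3(BJ)/def2-SVP in the gas phase, unless something else is named, and a barrier is counted from the minimum at the reactant end of the path. The blind forecast that the 2-pyridyl member would have the lower barrier does not hold: the barrier in electronic energy above the minimum at the reactant end of the path at ωB97M-V/def2-TZVP//B3LYP-D3(BJ)/def2-SVP in the gas phase for the acetyl(methyl)amino member, 57.2 kcal/mol, is lower than that for the 2-pyridyl member, 59.0 kcal/mol. Now the size of the gap. The blind forecast of 5.0 kcal/mol for the gap by which the 2-pyridyl member would lie below the other, both barriers taken in electronic energy above the minimum at the reactant end of the path at ωB97M-V/def2-TZVP//B3LYP-D3(BJ)/def2-SVP in the gas phase, came out 6.8 kcal/mol too large. Read from one member to the other in the calculation, the barrier in electronic energy above the minimum at the reactant end of the path at ωB97M-V/def2-TZVP//B3LYP-D3(BJ)/def2-SVP in the gas phase of the acetyl(methyl)amino member lies 1.8 kcal/mol below that of the 2-pyridyl member.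

Now the transition states, one bond at a time. By bond order is meant the Wiberg bond order in the IAO basis, at B3LYP-D3(BJ)/def2-SVP. C8-C3 is the bond at the carbon that carries the group, and it comes up next. C8-C3 at the transition state of the acetyl(methyl)amino member, 2.58 Å, is longer than that bond at the transition state of the 2-pyridyl member, 2.50 Å, and the share of its change in bond order that C8-C3 has made at the transition state of the 2-pyridyl member, 71%, is smaller than that at the transition state of the acetyl(methyl)amino member, 80%. O9-C5 breaks at C5, the ring atom next to C8. O9-C5 at the transition state of the 2-pyridyl member, 1.59 Å, is shorter than that bond at the transition state of the acetyl(methyl)amino member, 1.75 Å, and the share of its change in bond order that O9-C5 has made at the transition state of the 2-pyridyl member, 41%, is smaller than that at the transition state of the acetyl(methyl)amino member, 57%.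

Each member's two breaking bonds can also be set against each other. At the transition state of the 2-pyridyl member, O9-C5 is less advanced than C8-C3, and the transition state of the 2-pyridyl member is central. The other member gets the same reading. C8-C3 is further along than O9-C5 at the transition state of the acetyl(methyl)amino member, and the transition state of the acetyl(methyl)amino member is late.

Then comes the end of the path, with the ketene and formaldehyde set against the lactone. In the computed energies, the reaction energy in electronic energy between the minima at the two ends of the path at ωB97M-V/def2-TZVP//B3LYP-D3(BJ)/def2-SVP in the gas phase for the 2-pyridyl member, 32.0 kcal/mol, is lower than that for the acetyl(methyl)amino member, 36.3 kcal/mol.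

And the C8-C3 distance at the transition state: does it go with the barrier in this pair?

In this pair the lower barrier in electronic energy above the minimum at the reactant end of the path at ωB97M-V/def2-TZVP//B3LYP-D3(BJ)/def2-SVP in the gas phase goes with the longer C8-C3 distance at the transition state.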